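`CC[C:8](=[CH2:9])[CH:7]=[O:4].C1[CH:2]=[CH:6]1>>CC[C:8]1=[CH:7][O:4][C@@H:6]2C[C@@H:2]2[CH2:9]1`

`Cl[C:8](=[CH2:9])[CH:7]=[O:4].C1[CH:2]=[CH:6]1>>Cl[C:8]1=[CH:7][O:4][C@H:6]2C[C@H:2]2[CH2:9]1`

The two reactions drawn here belong to one class: read from left to right, each is a hetero-Diels-Alder reaction of a heterodiene with an alkene.

What stays the same: the partner in both the ethyl member and the chloro member is cyclopropene, a three-membered ring with its double bond between C2 and C6, and the heterodiene in each is a conjugated aldehyde, the chain C9, C8, C7, O4, with C9-C8 and C7-O4 drawn double. Two bonds form, the same pair in both: C9-C2 and O4-C6. No bond breaks. C2-C6, C9-C8 and C7-O4 each drop to a single bond, and C8-C7 rises to a double bond. The one change sits on C8: an ethyl group in the ethyl member, a chlorine atom in the chloro member. C8 forms neither new bond; it is bonded directly to C9, one end of C9-C2. Each product has a six-membered ring of O4, C7, C8, C9, C2 and C6, fused at C2-C6 to the three-membered ring, and keeps its group on C8.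

The geometries come from B3LYP-D3(BJ)/def2-SVP for both levels; the numbers compared are electronic energies in the gas phase; the two barriers have the same kind of zero: the separated molecules; at 1.0 kcal/mol or less a gap counts as too close to call.

The ethyl member comes to a barrier of 12.0 kcal/mol at B3LYP-D3(BJ)/def2-SVP, the chloro member to one of 8.3 kcal/mol; the gap is 3.7 kcal/mol, and the lower barrier is the chloro member's.

At B3LYP-D3(BJ)/def2-TZVP the calculation gives 15.0 kcal/mol for the ethyl member and 10.8 kcal/mol for the chloro member, a gap of 4.2 kcal/mol with the chloro member as the lower.

From B3LYP-D3(BJ)/def2-SVP to B3LYP-D3(BJ)/def2-TZVP the ethyl member's barrier moves by +3.0 kcal/mol and the chloro member's by +2.5 kcal/mol; the gap between the two, counted as the chloro member's barrier less the ethyl member's, changes from -3.7 kcal/mol to -4.2 kcal/mol, by 0.5 kcal/mol.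

Over 110 counted pairs, made of 138 reactions of this class, barriers move by 3.7 kcal/mol in the median, gaps by 0.3 kcal/mol, each taken without its sign; in eight of ten pairs the gap moves by 0.6 kcal/mol at most; counted over the 65 pairs whose gap is called at B3LYP-D3(BJ)/def2-SVP: the same order at B3LYP-D3(BJ)/def2-TZVP in 63, the other order in none, too close to call in 2; this pair is among those counted.

For a further pair of this class, take the gap at B3LYP-D3(BJ)/def2-SVP as the estimate of the gap at B3LYP-D3(BJ)/def2-TZVP, usually to within 0.6 kcal/mol; a barrier by itself moves by 3.7 kcal/mol in the median, at least twice as far as a gap (0.3 kcal/mol); these numbers leave aside how near either level comes to the truth.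

This pair's gap moves by 0.5 kcal/mol, within the allowance of 0.6 kcal/mol; and the order stands: the lower barrier is the chloro member's at B3LYP-D3(BJ)/def2-SVP and at B3LYP-D3(BJ)/def2-TZVP.

How often such an estimate holds was counted on some computed cases of the class; for further cases it may hold less often.

The members are compared by their exo transition states, and the endo ones are left out.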